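Which bonds have to change in `COC(=O)O[C:9]1=[CH:5][C@@H:3](C)[O:1][C:6](=O)[CH2:8]1>>COC(=O)O[C:9](/[CH:5]=[CH:3]/C)=[CH2:8].O=[C:6]=[O:1]`, and how high is the barrier of this step?

The step drawn here, read from left to right, is a retro-hetero-Diels-Alder loss of carbon dioxide from a 3,6-dihydro-2-pyranone to a diene.

C8-C6 and C3-O1 are the two bonds that have to break, and no bond forms between a new pair of atoms. Both lie in the ring of the reactant, `COC(=O)O[C:9]1=[CH:5][C@@H:3](C)[O:1][C:6](=O)[CH2:8]1`, so it is worth going round that ring once. It has six atoms: C9, C5, C3, O1, C6 and C8. C9 and C5 share the ring's carbon-carbon double bond. C9 also bears the oxygen of an open-chain carbonate group, whose other end is a methoxy group, and C5 bears one hydrogen. C3 is a stereocentre, with a methyl group, one hydrogen and the ring oxygen O1. O1 is joined to C6, a carbonyl carbon whose doubly bonded oxygen lies outside the ring. C8 is a methylene group that links C6 to C9.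

The other four changes are changes of bond order. C8-C9 rises to a double bond. C5-C3 rises to a double bond. O1-C6 rises to a double bond. C9-C5 drops to a single bond.

The ring is gone, and two molecules stand in its place. One is carbon dioxide, `O=[C:6]=[O:1]`, in which C6 now bears two doubly bonded oxygens, O1 among them. The other is the open-chain diene `[CH2:8]=[C:9](/[CH:5]=[CH:3]/C)OC(=O)OC`. Its C8 is now a terminal methylene group, and C3 has lost its stereocentre: the methyl group on C3 stands trans to C9 across the new double bond. The carbonate group remains on C9.

Both barriers count from the reactant at its lowest located minimum, at B3LYP-D3(BJ)/def2-SVP, with geometries and harmonic frequencies of that level, as an ideal gas at 298.15 K and 1 atm; in this class one molecule passes through the saddle point. Added here are the changes in zero-point energy and thermal enthalpy and the entropy term, which is minus the temperature times the change in entropy. This reaction's barrier: 33.7 kcal/mol in electronic energy, 31.4 kcal/mol in free energy; the correction is -2.3 kcal/mol. Over 491 counted reactions of the class: a median of -2.2 kcal/mol, -2.9 kcal/mol to -1.4 kcal/mol for four in five; here it lies inside that range. Among these reactions a correction of -2.2 kcal/mol brought the electronic barrier to the one in free energy, within a margin of 0.8 kcal/mol, in at least four cases in five. Here: 33.7 kcal/mol less 2.2 kcal/mol leaves 31.5 kcal/mol, against 31.4 kcal/mol computed: 0.1 kcal/mol apart, inside the margin.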